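`C[C@@H:1]1[CH2:3][C:9](c2cccnc2)=[N:7]1`

The bonds at issue are C3-C1, C3-C9, N7-C1 and C9-N7, and all four lie in the ring of the reactant in `C[C@@H:1]1[CH2:3][C:9](c2cccnc2)=[N:7]1>>C/[CH:1]=[N:7]\[C:9](c1cccnc1)=[CH2:3]`. The step drawn here, read from left to right, is a four-electron ring opening of a 1-azetine.

The reactant `C[C@@H:1]1[CH2:3][C:9](c2cccnc2)=[N:7]1` contains a four-membered ring of C1, C3, C9 and N7. This ring holds one double bond, between C9 and N7, while C3-C1, C3-C9 and N7-C1 are drawn as single bonds. C1 is bonded to N7 and C3, carries a methyl group and one hydrogen, and is drawn as a stereocentre. C3 is a methylene carbon that links C1 and C9. C9 carries no hydrogen; it bears a pyridine ring, joined through the ring carbon meta to the pyridine nitrogen. N7 is bonded to C1 and C9 alone and carries neither a hydrogen nor a substituent.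

Read from left to right, the step breaks one bond: C3-C1 breaks, and the four-membered ring opens. The other three bonds stay in place and change their order. C3-C9 rises to a double bond. N7-C1 rises to a double bond. C9-N7 drops to a single bond.

The product `[CH2:3]=[C:9](/[N:7]=[CH:1]\C)c1cccnc1` is an open chain with the same atoms as the reactant. Its backbone runs from C1 through N7 and C9 to C3, so C1 and C3 are now the two ends of the chain. C1 keeps its methyl group and its hydrogen and is double-bonded to N7; it is a stereocentre no longer. The double bond between C1 and N7 is drawn with a defined configuration. C3 has become a terminal methylene group, double-bonded to C9. C9 still bears the pyridine ring and stands between N7 and C3. No hydrogen changes its place, and the pyridine ring is drawn alike on both sides of the reaction.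

A bond's progress is the share made of its change in Wiberg bond order from end to end of the path; the energies, electronic, in the gas phase, at B3LYP-D3(BJ)/def2-SVP, count from the minimum at the reactant end of the path. 38.2 kcal/mol is the barrier, -2.7 kcal/mol the reaction energy. At the saddle point C3-C1 measures 2.16 Å (bond order 0.54). At the saddle point the breaking bond has come 47% of its way; its class, 284 steps computed alike, has a median of 46%, with eight of ten from 44% to 50%: this step lies inside that span. Of these steps the half with a reaction energy of -6.2 kcal/mol or under has its saddle points at a median of 45%, the other half at 47%: in this class the bonds have come less far at the saddle points of the more downhill steps; this step is of the less downhill half. Its class beside two others computed alike, in the order of their median reaction energies; each gives that median and the median of how far the bonds have come at the saddle points: an addition of a singlet carbene to an alkyne (a cyclopropene forms), 45 steps: -66.8 kcal/mol, 26%; a [3,3]-sigmatropic rearrangement of an allylic imidate to an amide (the Overman type), 90 steps: -19.1 kcal/mol, 45%; this step's class, 284 steps: -6.2 kcal/mol, 46%. A next step of this step's class has 4 points to allow for around the class's median: eight of ten or more of its steps keep within that; less far the more downhill that next step is.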